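`CNC(=O)[CH2:9][CH2:3][O:1][C:8](SC)=[S:7]`

I start with what is drawn. C9 carries the amide carbonyl and the hydrogen H9. Next to it sits C3, a methylene carbon bonded to O1. O1 is bonded to C8, and C8 also bears the thione sulfur S7 and a methylthio group. Here is the step: `CNC(=O)[CH2:9][CH2:3][O:1][C:8](SC)=[S:7]>>CNC(=O)[CH:9]=[CH2:3].CS[C:8](=[O:1])[SH:7]`. The step drawn here, read from left to right, is a Chugaev elimination.

I read the changes off the drawing. H9-S7 forms. H9-C9 breaks. C3-O1 breaks. C9-C3 rises to a double bond. O1-C8 rises to a double bond. C8-S7 drops to a single bond. Two molecules come out: `[CH2:3]=[CH:9]C(=O)NC` and `CS[C:8](=[O:1])[SH:7]`. At the transition state the reacting atoms form a ring of six atoms: H9, C9, C3, O1, C8 and S7.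

What would one expect from these structures alone? The forecaster pictured the electrons flowing around that ring in one pericyclic motion. It expected a single transition state, a single stage and no intermediate. The forecaster reasoned that the primary carbon C3 would give little cation-like stabilisation, so it expected C3-O1 to change only after H9-C9. The forecaster judged that the advanced hydrogen motion would balance a partly stretched C3-O1 and would give a central transition state. The forecaster argued that the amide carbonyl on C9 should stabilise negative character developing there. That should lower the barrier.

Now I follow the path. What follows is electronic energy at B3LYP-D3(BJ)/def2-SVP in the gas phase wherever nothing else is named, with each barrier counted from the minimum at the reactant end of the path, and bond orders are Wiberg bond orders in the IAO basis. I watch H9-S7, H9-C9 and C3-O1. 23% into the stretch of the path in which the bonds change, the electronic energy at B3LYP-D3(BJ)/def2-SVP in the gas phase stands at 26.9 kcal/mol above the minimum at the reactant end of the path; H9-S7 is 2.02 Å long (bond order 0.11), H9-C9 is 1.11 Å long (0.80), C3-O1 is 1.69 Å long (0.75).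

Where does the transition state lie? The transition state lies at 53% of the stretch of the path in which the bonds change. The blind forecast that the transition state would be central holds: judged by how far the bond changes have come at the transition state, 49% on average (under 40% early, over 60% late), the transition state is central; the per cent of the stretch says where it lies on the way, which is another measure.

Next, the height. The calculation gives a 43.0 kcal/mol barrier in electronic energy above the minimum at the reactant end of the path at ωB97M-V/def2-TZVP//B3LYP-D3(BJ)/def2-SVP in the gas phase. The path's own barrier is a 38.2 kcal/mol barrier in electronic energy above the minimum at the reactant end of the path at B3LYP-D3(BJ)/def2-SVP in the gas phase. The blind forecast of 33.0 kcal/mol for the barrier in electronic energy above the minimum at the reactant end of the path at B3LYP-D3(BJ)/def2-SVP in the gas phase lies 5.2 kcal/mol under the calculated value. The blind forecast that the path would run in one stage holds: the path runs in one stage.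

Where does each of the three bonds reach its midway mark? H9-C9 is half changed at 54% of the stretch of the path in which the bonds change, C3-O1 is half changed at 48% of that stretch, and H9-S7 is half changed at 56% of that stretch. On their sequence, the blind forecast that H9-C9 would change before C3-O1 along the path has the numbers leaning against it: they put C3-O1 ahead, though not by enough on every measure for a firm call.

Now I take H9-S7 once more. 95% into the stretch of the path in which the bonds change, the electronic energy at B3LYP-D3(BJ)/def2-SVP in the gas phase stands at 21.3 kcal/mol above the minimum at the reactant end of the path; H9-S7 is 1.36 Å long (bond order 0.91), H9-C9 is 1.99 Å long (0.05), C3-O1 is 2.30 Å long (0.06). At 95% of that stretch the path is not yet at its end: the energy there lies 14.8 kcal/mol above the minimum at the product end of the path. The step has a reaction energy of 6.5 kcal/mol in electronic energy between the minima at the two ends of the path at B3LYP-D3(BJ)/def2-SVP in the gas phase.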